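How high is the barrier of the step `[CH:1]#[N+:7][CH2-:6].C[C:9](C)=[CH:5][N+](=O)[O-]>>C[C:9]1(C)[CH2:6][N:7]=[CH:1][C@H:5]1[N+](=O)[O-]`, how long are the two forming bonds at its transition state, and where along the path does that transition state lie?

The forecaster thought that the two molecules were strongly matched. The step drawn here, read from left to right, is a 1,3-dipolar cycloaddition of a nitrile ylide to an alkene. Partner A is `[CH:1]#[N+:7][CH2-:6]`, which bears C1, C6 and N7, and partner B is `C[C:9](C)=[CH:5][N+](=O)[O-]`, which bears C5 and C9. In partner A, N7 bears the formal positive charge and C6 the formal negative charge, while C1 is triply bonded to N7. C1 carries one hydrogen and C6 carries two. In partner B, C5 and C9 share the double bond, the nitro group stands on C5, and two methyl groups stand on C9. Two bonds form, C1-C5 and C6-C9, and C5-C9 drops to a single bond, while C1-N7 drops to a double bond. The drawn product is a five-membered ring with one nitrogen atom in it.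

The forecaster pictured partner A as a nucleophilic dipole with its largest orbital coefficient on C6, but probably mistook the end, as the highest filled orbital of this nitrile ylide is usually taken to be largest on C1. It reasoned that partner B was a very electron-poor alkene with its lowest empty orbital mainly on C9. The forecaster expected C6 attacking C9 to be the main interaction. It assumed that the nitro group would stabilise the negative charge developing on C5. That pairing should give a quite asynchronous transition state, with C6-C9 advanced and C1-C5 lagging. The forecaster argued that the two methyl groups on C9 would resist a very close approach. This should keep C6-C9 from becoming extremely short, and it should also raise the barrier somewhat. The forecaster expected a low barrier from such a nucleophilic dipole and such an electrophilic acceptor. It reasoned that a step releasing so much energy should reach its transition state early.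

Now to the calculation, beginning with the geometry. Along the path the bonds change in one stage. The optimised saddle point has C6-C9 measuring 2.37 Å at the transition state. The forecast of 2.20 Å for C6-C9 proved 0.17 Å too short. The other new bond stands with C1-C5 measuring 2.45 Å. The forecast of 2.75 Å for C1-C5 proved 0.30 Å too long. The closed ring has C6-C9 measuring 1.56 Å at the product end of the path and C1-C5 measuring 1.52 Å.

Distances alone leave open how much bonding is present at the saddle point, so bond orders come next. The bond orders are of Wiberg's kind, in the IAO basis and the charges are IAO charges, at B3LYP-D3(BJ)/def2-SVP. The structure carries a C6-C9 bond order of 0.27 at the transition state and a C1-C5 bond order of 0.20. Within the two partners it has a C5-C9 bond order of 1.53 and an N7-C6 bond order of 1.42. Set against the whole path, C6-C9 stands at 28% of its change in bond order, and C1-C5 stands at 20% of its change in bond order. The two forming bonds have made 24% of their change in bond order on average. The pair of new bonds shows a synchronicity of 0.84 at the transition state. On the position along the path, the blind forecast that the transition state would be early holds: the saddle point is early.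

The orbitals of the separated partners come next. Partner A has the HOMO of partner A at -5.8 eV at B3LYP-D3(BJ)/def2-SVP and the LUMO of partner A at -0.4 eV at B3LYP-D3(BJ)/def2-SVP. Partner B has the HOMO of partner B at -7.7 eV at B3LYP-D3(BJ)/def2-SVP and the LUMO of partner B at -2.3 eV at B3LYP-D3(BJ)/def2-SVP. The gap from the HOMO of partner A to the LUMO of partner B at B3LYP-D3(BJ)/def2-SVP, 3.5 eV, is smaller than the gap from the HOMO of partner B to the LUMO of partner A at B3LYP-D3(BJ)/def2-SVP, 7.3 eV. At the saddle point, partner A has given up 0.17 e of charge at the transition state, and partner B has taken up 0.17 e of charge at the transition state.

Energies are the remaining question. Unless something else is named, an energy here is an electronic energy at ωB97M-V/def2-TZVP on geometries from B3LYP-D3(BJ)/def2-SVP in the gas phase and a barrier is counted from the complex of the two partners. Between its two ends the path spans a -69.9 kcal/mol reaction energy between the minima at the two ends of the path, in electronic energy at ωB97M-V/def2-TZVP//B3LYP-D3(BJ)/def2-SVP in the gas phase. A first value for the climb comes to a barrier of 9.9 kcal/mol above the complex of the two partners, in electronic energy at B3LYP-D3(BJ)/def2-SVP in the gas phase. Next comes what each partner pays in distortion and what their contact returns. The 11.7 kcal/mol of electronic energy to distort partner A, the 8.2 kcal/mol of electronic energy to distort partner B and the electronic interaction energy of -16.1 kcal/mol between them add up to the barrier of 3.8 kcal/mol in electronic energy above the separated molecules at B3LYP-D3(BJ)/def2-SVP in the gas phase. One caution: in a basis of this size each partner borrows the other's basis functions once the two are close, which lowers the complex and the transition state by a few kcal/mol against the separated molecules (basis-set superposition). With a continuum medium around the molecules, going from the gas phase to the SMD (solvation model based on density) continuum model of acetonitrile at B3LYP-D3(BJ)/def2-SVP, in electronic energy, raises the barrier, counted from the separated molecules, by 1.3 kcal/mol. For the other medium, going from the gas phase to the SMD (solvation model based on density) continuum model of toluene at B3LYP-D3(BJ)/def2-SVP, in electronic energy, moves the barrier, counted from the separated molecules, by 0.8 kcal/mol: the two values count as about the same.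

For the height asked about at the start, the calculation gives a barrier of 11.1 kcal/mol above the complex of the two partners, in electronic energy at ωB97M-V/def2-TZVP//B3LYP-D3(BJ)/def2-SVP in the gas phase. The blind forecast of 8.0 kcal/mol for the barrier in electronic energy above the complex of the two partners at ωB97M-V/def2-TZVP//B3LYP-D3(BJ)/def2-SVP in the gas phase proved 3.1 kcal/mol too low.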